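Start with the bonds that have to be made and broken, and read them off the labelled drawing: `C1CC1[C@@H:5]([CH:9]=[CH2:3])[S:8][C:4]#[N:7]>>C1CC1/[CH:5]=[CH:9]\[CH2:3][N:7]=[C:4]=[S:8]`. As drawn, from left to right, this step is a [3,3]-sigmatropic rearrangement of an allylic cyanate or thiocyanate to an isocyanate or isothiocyanate. N7-C3 forms and S8-C5 breaks. The reactant is a thiocyanate on a stereocentre: C5 carries one hydrogen, a three-membered carbon ring, S8 and the vinyl group of C9 and C3, while S8 also carries the cyano group, with C4 triple-bonded to N7. The product is an isothiocyanate, with N7 on the methylene carbon C3. C4-S8 rises to a double bond, N7-C4 drops to a double bond, C9-C3 drops to a single bond, and C5-C9 rises to a double bond. That alkene is drawn cis, with the three-membered ring on C5 and C3 on C9 on the same side. At the saddle point the reacting atoms C3, C9, C5, S8, C4 and N7 form a ring of six atoms. The geometries are those optimised in the gas phase, and a solvent model enters by single-point energies on them; all barriers rest on electronic energies from B3LYP-D3(BJ)/def2-SVP; barriers are heights above the reactant at its lowest located minimum. This step has a barrier of 14.8 kcal/mol in a conductor-like polarizable continuum model of acetonitrile and one of 13.6 kcal/mol in the SMD (solvation model based on density) continuum model of acetonitrile; the shift with the change of model is -1.2 kcal/mol. Across the 384 steps counted in this class, a median shift of -0.7 kcal/mol is found, and a span of -1.3 kcal/mol to -0.3 kcal/mol for eight of ten; this step is one of the counted; it lies within that span. For a further step that belongs to this class, the class's rule gives that step's barrier in the SMD model of acetonitrile as the one in the conductor-like model of acetonitrile less 0.7 kcal/mol, plus or minus 0.6 kcal/mol, the farthest that the span runs from its median; the margin is on the shift alone, not on how true either model is; the margin of this class is larger than half of its median shift (0.6 kcal/mol against 0.7 kcal/mol): in eight of ten counted steps the barrier shifts the same way, by -1.3 kcal/mol at one end and -0.3 kcal/mol at the other. For the step at hand, 14.8 kcal/mol less 0.7 kcal/mol gives 14.1 kcal/mol, beside 13.6 kcal/mol computed in the SMD model of acetonitrile, a distance of 0.5 kcal/mol, inside the margin; had nothing been taken off, 1.2 kcal/mol would lie between the two. On the same geometries the more reliable ωB97M-V/def2-TZVP puts this step's gas-phase barrier about 9 kcal/mol higher than B3LYP-D3(BJ)/def2-SVP does.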